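`O=[C:6]1[CH:5]=[C:8](c2ccccc2)[C@H:7]1C(F)F`

Groups first. A phenyl group sits on C8 and a difluoromethyl group sits on C7. C6 carries the oxygen. C5 carries a hydrogen and stands between C6 and C8. Now the whole step as drawn: `O=[C:6]1[CH:5]=[C:8](c2ccccc2)[C@H:7]1C(F)F>>O=[C:6]=[CH:5]/[C:8](c1ccccc1)=[CH:7]/C(F)F`. The ring on the left has four atoms. The right side has no ring apart from the phenyl group. I read the changes off the drawing, one bond at a time. C6-C7 breaks. C6-C5 rises to a double bond. C8-C7 rises to a double bond. C5-C8 drops to a single bond. The phenyl group stays on C8, and the difluoromethyl group stays on C7. C6 ends up with two double bonds, one to the oxygen and one to C5.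

As drawn, from left to right, this step is an electrocyclic ring opening of a cyclobutenone to a vinylketene.

I have three questions. How high is the saddle point? From which starting point do I count it? What happens to the number when the method changes and the structures stay?

I fix the convention before I touch an energy. The level here is ωB97M-V/def2-TZVP//B3LYP-D3(BJ)/def2-SVP in the gas phase and the kind of energy electronic energy, save where another is named; a barrier is measured from the reactant at its lowest located minimum. For the opening of this ring, the calculation gives a barrier of 27.4 kcal/mol above the reactant at its lowest located minimum, in electronic energy at ωB97M-V/def2-TZVP//B3LYP-D3(BJ)/def2-SVP in the gas phase.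

Now the starting point. The path has a minimum of its own at the reactant end, and I can count from there as well. The same saddle point then carries a barrier of 26.3 kcal/mol above the minimum at the reactant end of the path, in electronic energy at ωB97M-V/def2-TZVP//B3LYP-D3(BJ)/def2-SVP in the gas phase. I keep both numbers, each tied to its own zero.

Next I leave the structures alone and change the method. Level after level on the same structures (the saddle point and the minima on both sides, from B3LYP-D3(BJ)/def2-SVP), the barrier in electronic energy above the reactant at its lowest located minimum in the gas phase reads 25.7 kcal/mol at B3LYP-D3(BJ)/def2-SVP, 27.0 kcal/mol at M06-2X/6-311+G(d,p), 28.5 kcal/mol at PBE0-D3(BJ)/def2-SVP and 27.4 kcal/mol at ωB97M-V/def2-TZVP. I write the shifts down one at a time. In electronic energy in the gas phase, the change from B3LYP-D3(BJ)/def2-SVP to M06-2X/6-311+G(d,p)//B3LYP-D3(BJ)/def2-SVP raises the barrier, counted from the reactant at its lowest located minimum, by 1.3 kcal/mol. In electronic energy in the gas phase, the change from B3LYP-D3(BJ)/def2-SVP to PBE0-D3(BJ)/def2-SVP//B3LYP-D3(BJ)/def2-SVP raises the barrier, counted from the reactant at its lowest located minimum, by 2.8 kcal/mol.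

Where does the step lead? I note a 2.0 kcal/mol reaction energy between the minima at the two ends of the path, in electronic energy at B3LYP-D3(BJ)/def2-SVP in the gas phase. I also note a 1.9 kcal/mol reaction energy between the minima at the two ends of the path, in electronic energy at ωB97M-V/def2-TZVP//B3LYP-D3(BJ)/def2-SVP in the gas phase.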